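In `C[Si:2](C)(C)[C@H:3]1[CH:5]=[CH:1][CH:9]=[C:7]1c1ncco1>>C[Si:2](C)(C)[C@@:7]1(c2ncco2)[CH:3]=[CH:5][CH:1]=[CH:9]1`, Si2-C7 forms. Si2-C3 breaks in the same step. The step drawn here, read from left to right, is a [1,5]-sigmatropic shift of a silyl group around a cyclopentadiene ring. The reactant is a cyclopentadiene with substituents on two neighbouring ring atoms. Its five-membered carbon ring runs C3, C5, C1, C9, C7 and back to C3. C3 is the one saturated ring carbon: it bears a hydrogen and the trimethylsilyl group, whose silicon is Si2, and it is drawn with a defined configuration. The two ring double bonds are C1-C5 and C7-C9, joined through the single bond C9-C1, and C5, C1 and C9 each carry one hydrogen. C7 carries an oxazole ring, attached through the carbon that stands between the nitrogen and the oxygen of that ring. The oxazole ring has no labelled atom and keeps all its bonds in the step, and the three methyl groups stay on Si2. C3 and C7 are direct neighbours in the cyclopentadiene ring. Four ring bonds change order in the same step. C3-C5 rises to a double bond, and C9-C1 rises to a double bond. C7-C9 drops to a single bond, and C1-C5 drops to a single bond. The product has its saturated ring carbon at C7, which bears both the silyl group and the oxazole ring, while C3 bears a hydrogen alone and takes part in the new C3-C5 double bond; the second new double bond is C9-C1. Counted from the reactant at its lowest located minimum: electronic energies, gas phase, geometries from B3LYP-D3(BJ)/def2-SVP throughout. This step's barrier reads 13.2 kcal/mol at M06-2X/def2-TZVP and 14.0 kcal/mol at ωB97M-V/def2-TZVP, a move by +0.8 kcal/mol. Over 212 steps of the class, computed alike, that change has a median of +1.0 kcal/mol; its middle eight tenths run from +0.7 kcal/mol to +1.1 kcal/mol: this step lies inside that span. In eight of ten or more of these steps the class's median, added to the barrier at M06-2X/def2-TZVP, gave the barrier at ωB97M-V/def2-TZVP to within 0.3 kcal/mol: on a next step of the class computed alike allow for that much. Tried on this step: 14.2 kcal/mol expected, 14.0 kcal/mol found at ωB97M-V/def2-TZVP: off by 0.2 kcal/mol, inside the allowance.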